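`N#C/[CH:7]=[CH:2]/[CH:4]=[CH2:8].COC(=O)[C:5]#[C:3]C(F)(F)F`

Two bonds have to be made, C8-C3 and C7-C5, and none has to be broken, in `N#C/[CH:7]=[CH:2]/[CH:4]=[CH2:8].COC(=O)[C:5]#[C:3]C(F)(F)F>>COC(=O)[C:5]1=[C:3](C(F)(F)F)[CH2:8][CH:4]=[CH:2][C@@H:7]1C#N`.

The step drawn here, read from left to right, is a Diels-Alder reaction with an alkyne as the dienophile. Turning an acyl group about its bond to the alkyne carbon can give more than one saddle point, and only one of them is given here, so its barrier is not shown to be the lowest; in a check of twelve reactions of ester and ketone alkynes (b3lyp-d3bj with def2-svp, three starts each, one group turned) two or three were found, the next about as high as the lowest on ten.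

Which molecule supplies C8 and C7? The diene `N#C/[CH:7]=[CH:2]/[CH:4]=[CH2:8]` is an open chain of four carbons, C8, C4, C2 and C7, with double bonds at C8-C4 and C2-C7 and a single bond at C4-C2 between them. C8 is a methylene end with two hydrogens. C7 carries one hydrogen and the cyano group. C4 and C2 carry one hydrogen each.

What does the partner bring? The alkyne `COC(=O)[C:5]#[C:3]C(F)(F)F` has its triple bond between C5 and C3. C5 bears the methyl ester group, attached through the carbonyl carbon, and C3 bears the trifluoromethyl group. Neither alkyne carbon carries a hydrogen.

Which other bonds change as drawn? C4-C2 rises to a double bond. C8-C4 drops to a single bond. C2-C7 drops to a single bond. C3-C5, triple in the alkyne, is double in the product. At the saddle point the reacting atoms form a ring of six atoms.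

What is new in the product `COC(=O)[C:5]1=[C:3](C(F)(F)F)[CH2:8][CH:4]=[CH:2][C@@H:7]1C#N`? It has a six-membered carbocycle, closed by C8-C3 and C7-C5. C7 is now a saturated ring carbon with its hydrogen and cyano group, drawn as a stereocentre of one configuration. C8 is now a ring methylene between C3 and C4.

Electronic energies in the gas phase, barriers from the separated molecules; both levels on geometries from B3LYP-D3(BJ)/def2-SVP.

Between B3LYP-D3(BJ)/def2-SVP and B3LYP-D3(BJ)/def2-TZVP this step's barrier moves by +3.8 kcal/mol: from 7.8 kcal/mol to 11.6 kcal/mol. The median move among 377 steps of its class computed alike is +2.9 kcal/mol; the middle eight tenths reach from +2.1 kcal/mol to +4.0 kcal/mol: this step lies inside that span. For a next step computed alike, put the B3LYP-D3(BJ)/def2-TZVP barrier at the B3LYP-D3(BJ)/def2-SVP barrier plus the class's median, allowance 1.1 kcal/mol: of the steps counted, eight of ten or more bear that out. If nothing is added, this step's barrier at B3LYP-D3(BJ)/def2-SVP is 3.8 kcal/mol off the one at B3LYP-D3(BJ)/def2-TZVP; once the median is added the distance is 0.9 kcal/mol (the sum: 10.7 kcal/mol): within the allowance. None of the 377 steps counted is this step.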